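`CC(=O)c1ccc([C:1]#[N+:10][CH-:4]/[CH:3]=[CH:9]\[CH3:7])cc1`

The bonds to watch are H7-C7 and H7-C1 in `CC(=O)c1ccc([C:1]#[N+:10][CH-:4]/[CH:3]=[CH:9]\[CH3:7])cc1>>CC(=O)c1ccc(/[CH:1]=[N:10]/[CH:4]=[CH:3]\[CH:9]=[CH2:7])cc1`. H7-C7 breaks and H7-C1 forms, so a hydrogen leaves the methyl carbon C7 and lands on the nitrile carbon C1. As drawn, from left to right, this step is a [1,6] shift of hydrogen from a methyl group, cis to the dipole on the far carbon of the vinyl group, to the nitrile carbon of a C-vinyl nitrile ylide, giving a 2-azatriene.

The rest of the chain has to shift its bonds to suit. C7-C9 rises to a double bond, and C3-C4 rises to a double bond as well. C9-C3 drops to a single bond. N10-C1 is drawn triple in the reactant and double in the product, and the formal charges on N10 and C4 are gone from the product. The benzene ring on C1 and its acetyl group are drawn alike on both sides.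

So what does this hydrogen move cost? How high is the barrier, and does that figure change with the way the energy is counted? What happens to it when the same structures are scored by other methods? And where does the step end?

Unless something else is named, an energy here is an electronic energy at ωB97M-V/def2-TZVP on geometries from B3LYP-D3(BJ)/def2-SVP in the gas phase and a barrier is counted from the minimum at the reactant end of the path. The step needs a barrier of 11.2 kcal/mol at ωB97M-V/def2-TZVP//B3LYP-D3(BJ)/def2-SVP in the gas phase, in electronic energy, above the minimum at the reactant end of the path. Other kinds of energy sit beside that figure, and they come one at a time.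

Zero-point energy is the first thing to bring in, and the step then shows a barrier of 9.3 kcal/mol at ωB97M-V/def2-TZVP//B3LYP-D3(BJ)/def2-SVP in the gas phase, in electronic energy with zero-point energy, above the minimum at the reactant end of the path. Going from electronic energy to electronic energy with zero-point energy at B3LYP-D3(BJ)/def2-SVP in the gas phase lowers the barrier, counted from the minimum at the reactant end of the path, by 1.9 kcal/mol. The enthalpy of activation is the difference in heat content between the saddle point and the starting minimum, with the thermal motion of the molecule counted in and the entropy term left out. The step comes to a barrier of 8.2 kcal/mol at ωB97M-V/def2-TZVP//B3LYP-D3(BJ)/def2-SVP in the gas phase, in enthalpy, above the minimum at the reactant end of the path. Going from electronic energy to enthalpy at B3LYP-D3(BJ)/def2-SVP in the gas phase lowers the barrier, counted from the minimum at the reactant end of the path, by 3.0 kcal/mol.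

Free energy comes next, and the harmonic treatment puts the step at a barrier of 11.5 kcal/mol at ωB97M-V/def2-TZVP//B3LYP-D3(BJ)/def2-SVP in the gas phase, in free energy (harmonic, 1 atm), above the minimum at the reactant end of the path. Going from electronic energy to free energy (harmonic, 1 atm) at B3LYP-D3(BJ)/def2-SVP in the gas phase moves the barrier, counted from the minimum at the reactant end of the path, by 0.3 kcal/mol: the two values count as about the same. Low modes can be handled a different way, which gives a barrier of 10.7 kcal/mol at ωB97M-V/def2-TZVP//B3LYP-D3(BJ)/def2-SVP in the gas phase, in free energy (low modes after Grimme, 1 atm), above the minimum at the reactant end of the path. Going from electronic energy to free energy (low modes after Grimme, 1 atm) at B3LYP-D3(BJ)/def2-SVP in the gas phase moves the barrier, counted from the minimum at the reactant end of the path, by 0.5 kcal/mol: the two values count as about the same. A change of standard state gives a barrier of 11.5 kcal/mol at ωB97M-V/def2-TZVP//B3LYP-D3(BJ)/def2-SVP in the gas phase, in free energy (harmonic, 1 M), above the minimum at the reactant end of the path. The same change, with the low modes handled the other way, gives a barrier of 10.7 kcal/mol at ωB97M-V/def2-TZVP//B3LYP-D3(BJ)/def2-SVP in the gas phase, in free energy (low modes after Grimme, 1 M), above the minimum at the reactant end of the path.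

Now hold the structures still and change only the method that scores them. One set of structures, the saddle point and the minima on both sides as optimised at B3LYP-D3(BJ)/def2-SVP, gives a barrier in electronic energy above the minimum at the reactant end of the path in the gas phase of 10.2 kcal/mol at B3LYP-D3(BJ)/def2-SVP, 11.4 kcal/mol at B3LYP/6-31G(d), 10.8 kcal/mol at ωB97X-D/6-311+G(d,p), 10.5 kcal/mol at ωB97X-D/def2-SVP and 11.2 kcal/mol at ωB97M-V/def2-TZVP. Three comparisons set these against the level that made the geometries. To begin, with B3LYP-D3(BJ)/def2-SVP as the reference, B3LYP/6-31G(d)//B3LYP-D3(BJ)/def2-SVP gives a barrier, counted from the minimum at the reactant end of the path, that is 1.2 kcal/mol higher, in electronic energy in the gas phase. Next, with B3LYP-D3(BJ)/def2-SVP as the reference, ωB97X-D/def2-SVP//B3LYP-D3(BJ)/def2-SVP moves the barrier, counted from the minimum at the reactant end of the path, by no more than 0.3 kcal/mol, in electronic energy in the gas phase: the two values count as about the same. Then, with B3LYP-D3(BJ)/def2-SVP as the reference, ωB97X-D/6-311+G(d,p)//B3LYP-D3(BJ)/def2-SVP moves the barrier, counted from the minimum at the reactant end of the path, by no more than 0.6 kcal/mol, in electronic energy in the gas phase: the two values count as about the same.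

That leaves the question of where the step leads. The step has a -18.8 kcal/mol reaction energy at B3LYP-D3(BJ)/def2-SVP in the gas phase, in electronic energy, between the minima at the two ends of the path. The step has a -25.5 kcal/mol reaction energy at ωB97M-V/def2-TZVP//B3LYP-D3(BJ)/def2-SVP in the gas phase, in electronic energy, between the minima at the two ends of the path.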